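`Fc1c(F)c(F)c(C[C:7]#[CH:3])c(F)c1F.Cl[B:6](Cl)[Cl:2]`

Start with C3-B6, C7-Cl2 and B6-Cl2, the bonds that have to be made and broken in this drawing: `Fc1c(F)c(F)c(C[C:7]#[CH:3])c(F)c1F.Cl[B:6](Cl)[Cl:2]>>Fc1c(F)c(F)c(C/[C:7](=[CH:3]/[B:6](Cl)Cl)[Cl:2])c(F)c1F`. As drawn, from left to right, this step is a haloboration of an alkyne, boron and the halogen adding to one side over four centres. Which of those bonds are new on the product side? C3-B6 forms, and C7-Cl2 forms. And which one is gone? B6-Cl2 breaks. You can follow the chlorine atom Cl2 here: it passes from B6 to C7.

Now, what are the molecules? On the left you have two. One is a benzene ring carrying five fluorine atoms and one methylene group, and that methylene carbon is bonded to the alkyne carbon C7. The alkyne ends at C3, which carries a hydrogen atom. The other molecule on the left is boron trichloride, with the boron atom B6 bonded to three chlorine atoms, Cl2 among them. On the right you have one molecule, an alkenyl borane carrying the same fluorinated ring on its methylene group.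

What sits at the reacting atoms on that side? C3 carries its hydrogen atom and B6. C7 carries Cl2 and the methylene carbon. B6 is bonded to C3 and to two chlorine atoms. How is C3-C7 drawn? It is a triple bond on the left and a double bond on the right. Across that double bond, the drawing places B6 and Cl2 cis to each other, with the methylene carbon trans to B6.

Electronic energies in the gas phase are used throughout; each reaction energy is taken between the separate, relaxed molecules of the two sides; the geometries come from B3LYP-D3(BJ)/def2-SVP and stay the same at both levels. At B3LYP-D3(BJ)/def2-SVP this step's reaction energy is -24.9 kcal/mol; at ωB97M-V/def2-TZVP it is -20.7 kcal/mol; that is a shift of +4.2 kcal/mol. Among the 87 steps counted for this class, the shift has a median of +4.0 kcal/mol, eight of ten from +3.0 kcal/mol to +4.4 kcal/mol; this step is among those counted and lies inside that span. On a further step of the class, the reaction energy at ωB97M-V/def2-TZVP is estimated as the one at B3LYP-D3(BJ)/def2-SVP plus 4.0 kcal/mol, give or take 1.0 kcal/mol, as far as that span reaches from the median; that margin is on the change of level alone. Applied to this step, the rule turns -24.9 kcal/mol into -20.9 kcal/mol (plus 4.0 kcal/mol), against -20.7 kcal/mol at ωB97M-V/def2-TZVP; the two values lie 0.2 kcal/mol apart, inside the margin; taken over unchanged, the value at B3LYP-D3(BJ)/def2-SVP would lie 4.2 kcal/mol from the one at ωB97M-V/def2-TZVP.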